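`C/[N:3]=[CH:7]/[CH:1]=[C:4](/c1cccc([N+](=O)[O-])c1)[CH3:8]>>C[NH:3]/[CH:7]=[CH:1]\[C:4](c1cccc([N+](=O)[O-])c1)=[CH2:8]`

`CO/[C:4](=[CH:1]/[CH:7]=[N:3]/C)[CH3:8]>>CO[C:4](/[CH:1]=[CH:7]\[NH:3]C)=[CH2:8]`

Read from left to right, both reactions drawn here are of one class: each is a [1,5] sigmatropic shift of hydrogen from a methyl group, cis to the imine carbon and facing the lone pair of nitrogen, to the nitrogen of a 1-azadiene, giving a dienamine.

Notes to self: the reacting skeleton is the same in the 3-nitrophenyl member and the methoxy member. Each reactant has a methyl group on N3, a double bond between N3 and C7, a single bond between C7 and C1, and a double bond between C1 and C4. C4 also bears a methyl group, whose carbon is C8 and which carries H8.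

The bookkeeping is the same for both: H8-N3 forms and H8-C8 breaks, so H8 travels from C8 to N3. The double bonds shift along the chain as well: C8-C4 rises to a double bond, C1-C7 rises to a double bond, C4-C1 drops to a single bond and C7-N3 drops to a single bond.

The one thing changed is the group on C4. In the 3-nitrophenyl member, C4 carries a benzene ring through a ring carbon, with the nitro group meta to that carbon. In the methoxy member, C4 carries an oxygen that bears a methyl group. So the varied group stands directly on C4, the atom shared by C8-C4 and C4-C1, and next to C8, the carbon that gives up H8. The bond from the group to C4 stays in place.

Each product is a dienamine: N3 holds the former H8 and its methyl group, C7 and C1 are doubly bonded, and C4 keeps the varied group and ends in a methylene, C8.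

Both kinds of energy are computed on one set of geometries, optimised at B3LYP-D3(BJ)/def2-SVP, with the harmonic frequencies from there; the two barriers have the same kind of zero: the reactant at its lowest located minimum; two barriers that lie 1.0 kcal/mol or less apart count as too close to call; the level B3LYP-D3(BJ)/def2-SVP and the gas phase apply to every barrier here; a free energy here means 298.15 K and an ideal gas at 1 atm for every molecule.

In electronic energy the calculation gives 24.2 kcal/mol for the 3-nitrophenyl member and 25.8 kcal/mol for the methoxy member; between the two lies a gap of 1.6 kcal/mol, the 3-nitrophenyl member being the lower.

In free energy one finds a barrier of 22.2 kcal/mol for the 3-nitrophenyl member and of 23.9 kcal/mol for the methoxy member; the gap is 1.7 kcal/mol, and the lower barrier is the 3-nitrophenyl member's.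

From electronic energy to free energy the 3-nitrophenyl member's barrier moves by -2.0 kcal/mol and the methoxy member's by -1.9 kcal/mol; taken as the methoxy member's barrier less the 3-nitrophenyl member's, the gap is +1.6 kcal/mol in electronic energy and +1.7 kcal/mol in free energy, a move of 0.1 kcal/mol.

Over 163 counted pairs, made of 135 reactions of this class, by size, the median move is 1.9 kcal/mol for a barrier and 0.3 kcal/mol for a gap, and eight gaps of ten move by 0.7 kcal/mol or less; taken over the 91 pairs whose gap is called in electronic energy: the same order in free energy in 83, the other order in none, too close to call in 8; this pair is among those counted.

For a further pair of this class, take the gap in electronic energy as the estimate of the gap in free energy, usually to within 0.7 kcal/mol; against a gap's 0.3 kcal/mol, a barrier's own median move is 1.9 kcal/mol: twice as much or more; these numbers leave aside how near the harmonic treatment comes to the truth.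

This pair's own move of the gap, 0.1 kcal/mol, lies within the 0.7 kcal/mol that covers eight cases of ten; the 3-nitrophenyl member has the lower barrier in electronic energy and in free energy alike: the order holds.

How often such an estimate holds was counted on some computed cases of the class; for further cases it may hold less often.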